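Which groups sit on the reacting atoms? The drawing has to answer that before anything else: `CC[C:4]#[N+:6][N-:8]C.CC[C:1](C)=[CH2:2]>>CC[C:4]1=[N:6][N:8](C)[CH2:2][C@:1]1(C)CC`. At one end of the nitrile imine, C4 carries an ethyl group. At the other end, N8 carries a methyl group, and N6 stands between them. In the alkene, C1 bears a methyl and an ethyl group, while C2 is a bare methylene end. Two bonds form, C4-C1 and N8-C2, and they close a five-membered ring with C1 as a quaternary centre. C1-C2 drops to a single bond. C4-N6 is drawn triple on the left and double on the right.

The step drawn here, read from left to right, is a 1,3-dipolar cycloaddition of a nitrile imine to an alkene.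

What could be argued from these structures alone? The forecaster reasoned that the nitrile imine was a reactive dipole with frontier orbitals close to those of a simple alkene. It thought the ethyl and methyl groups would make the alkene a better donor toward C4. The forecaster expected those groups to make bond formation at C1 more demanding. It judged that this cost would keep the barrier from being very small. The forecaster reasoned that two strong new bonds in place of two pi bonds should make the reaction energy strongly negative. It expected the quaternary centre to trim that slightly.

A sceptic first asks what any such figure is counted in: what follows is electronic energy at ωB97M-V/def2-TZVP on geometries from B3LYP-D3(BJ)/def2-SVP in the gas phase, with each barrier counted from the separated molecules, wherever nothing else is named. How high is the saddle point, then? The calculation gives a 9.1 kcal/mol barrier in electronic energy above the separated molecules at ωB97M-V/def2-TZVP//B3LYP-D3(BJ)/def2-SVP in the gas phase. The blind forecast of 13.0 kcal/mol for the barrier in electronic energy above the separated molecules at ωB97M-V/def2-TZVP//B3LYP-D3(BJ)/def2-SVP in the gas phase was 3.9 kcal/mol too high.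

Is that the only barrier that can be quoted for this saddle point? Zero-point energy brings a 10.1 kcal/mol barrier in electronic energy with zero-point energy above the separated molecules at ωB97M-V/def2-TZVP//B3LYP-D3(BJ)/def2-SVP in the gas phase. The enthalpy of activation is the enthalpy difference between the saddle point and the starting molecules, with vibrational energy and the pressure-volume term counted in. For this quantity the computed value is a 9.6 kcal/mol barrier in enthalpy above the separated molecules at ωB97M-V/def2-TZVP//B3LYP-D3(BJ)/def2-SVP in the gas phase.

And free energy? Here the calculation arrives at a 22.9 kcal/mol barrier in free energy (harmonic, 1 atm) above the separated molecules at ωB97M-V/def2-TZVP//B3LYP-D3(BJ)/def2-SVP in the gas phase. Going from electronic energy to free energy (harmonic, 1 atm) at B3LYP-D3(BJ)/def2-SVP in the gas phase raises the barrier, counted from the separated molecules, by 13.8 kcal/mol.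

Does the treatment of the low modes matter? Grimme's treatment yields a 23.4 kcal/mol barrier in free energy (low modes after Grimme, 1 atm) above the separated molecules at ωB97M-V/def2-TZVP//B3LYP-D3(BJ)/def2-SVP in the gas phase.

What of the standard state? The harmonic treatment now yields a 21.0 kcal/mol barrier in free energy (harmonic, 1 M) above the separated molecules at ωB97M-V/def2-TZVP//B3LYP-D3(BJ)/def2-SVP in the gas phase. With the low modes treated after Grimme, the value is a 21.5 kcal/mol barrier in free energy (low modes after Grimme, 1 M) above the separated molecules at ωB97M-V/def2-TZVP//B3LYP-D3(BJ)/def2-SVP in the gas phase.

Where does the step lead? The path ends with a -65.8 kcal/mol reaction energy in electronic energy between the minima at the two ends of the path at ωB97M-V/def2-TZVP//B3LYP-D3(BJ)/def2-SVP in the gas phase. The same path shows a -58.2 kcal/mol reaction energy in electronic energy between the minima at the two ends of the path at B3LYP-D3(BJ)/def2-SVP in the gas phase. The separate molecules give a -69.6 kcal/mol reaction energy in electronic energy between the separate, relaxed molecules of the two sides at ωB97M-V/def2-TZVP//B3LYP-D3(BJ)/def2-SVP in the gas phase. The blind forecast of -45.0 kcal/mol for the reaction energy in electronic energy between the separate, relaxed molecules of the two sides at ωB97M-V/def2-TZVP//B3LYP-D3(BJ)/def2-SVP in the gas phase was 24.6 kcal/mol too high.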